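Start with the ring of six reacting atoms at the saddle point, and read it off the reaction as drawn: `Cl[C:6]1=[CH:3]C[CH:2]=[CH:4]1.FC(F)C[CH:9]=[O:1]>>FC(F)C[C@H:9]1[C@H:3]2C[C@H:2]([CH:4]=[C:6]2Cl)[O:1]1`. Go round that ring and you pass C3, C6, C4, C2, O1 and C9. What do you have on the left? A five-membered carbon ring with chlorine on C6 and with C3-C6 and C4-C2 drawn as double bonds, and beside it an aldehyde, whose carbon C9 is double-bonded to O1. And on the right? Two bonds form, C3-C9 and C2-O1. In the drawn product, C3-C6 drops to a single bond, C4-C2 drops to a single bond, C9-O1 drops to a single bond, and C6-C4 rises to a double bond. As drawn, from left to right, this step is a hetero-Diels-Alder reaction of a diene with a heterodienophile.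

The transition state of this step is exo. It was optimised, along with the minima on both sides, at B3LYP-D3(BJ)/def2-SVP in gas phase, and every other level you meet in this case is a single point on those structures. So what is open? How high is the barrier at the level of the optimisation, what do the other levels give, and how far does each stand from that first value?

Unless something else is named, barriers are counted from the separated molecules and given in electronic energy, in the gas phase, at B3LYP-D3(BJ)/def2-SVP. What comes out? The calculation arrives at a barrier that comes to 14.6 kcal/mol above the separated molecules, in electronic energy at B3LYP-D3(BJ)/def2-SVP in the gas phase. For the step as a whole, you have a -12.5 kcal/mol reaction energy between the separate, relaxed molecules of the two sides, in electronic energy at B3LYP-D3(BJ)/def2-SVP in the gas phase.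

Now change the basis set: what do you get with B3LYP-D3(BJ)/6-31G(d)? Here the saddle point comes out with a barrier that comes to 13.9 kcal/mol above the separated molecules, in electronic energy at B3LYP-D3(BJ)/6-31G(d)//B3LYP-D3(BJ)/def2-SVP in the gas phase. The two ends of the step are separated by a -13.4 kcal/mol reaction energy between the separate, relaxed molecules of the two sides, in electronic energy at B3LYP-D3(BJ)/6-31G(d)//B3LYP-D3(BJ)/def2-SVP in the gas phase. And the shift? In electronic energy in the gas phase, the change from B3LYP-D3(BJ)/def2-SVP to B3LYP-D3(BJ)/6-31G(d)//B3LYP-D3(BJ)/def2-SVP moves the barrier, counted from the separated molecules, by 0.7 kcal/mol: the two values count as about the same.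

Next, take B3LYP/6-31G(d). How high is the saddle point now? You find a barrier that comes to 21.1 kcal/mol above the separated molecules, in electronic energy at B3LYP/6-31G(d)//B3LYP-D3(BJ)/def2-SVP in the gas phase. The step as a whole carries a -6.5 kcal/mol reaction energy between the separate, relaxed molecules of the two sides, in electronic energy at B3LYP/6-31G(d)//B3LYP-D3(BJ)/def2-SVP in the gas phase. What is the shift this time? In electronic energy in the gas phase, the change from B3LYP-D3(BJ)/def2-SVP to B3LYP/6-31G(d)//B3LYP-D3(BJ)/def2-SVP raises the barrier, counted from the separated molecules, by 6.5 kcal/mol.

Finally, turn to ωB97X-D/6-311+G(d,p), which has a functional and a basis set of its own. The saddle point here has a barrier that comes to 18.7 kcal/mol above the separated molecules, in electronic energy at ωB97X-D/6-311+G(d,p)//B3LYP-D3(BJ)/def2-SVP in the gas phase. For the two ends of the step, you get a -13.0 kcal/mol reaction energy between the separate, relaxed molecules of the two sides, in electronic energy at ωB97X-D/6-311+G(d,p)//B3LYP-D3(BJ)/def2-SVP in the gas phase. And the last shift? In electronic energy in the gas phase, the change from B3LYP-D3(BJ)/def2-SVP to ωB97X-D/6-311+G(d,p)//B3LYP-D3(BJ)/def2-SVP raises the barrier, counted from the separated molecules, by 4.1 kcal/mol.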